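Which groups sit on or next to the reacting atoms in `C=CC[N+:1](=[CH2:5])[O-:2].C=CC[CH:8]=[CH2:3]>>C=CC[N:1]1[CH2:5][CH2:3][C@H:8](CC=C)[O:2]1`? The step drawn here, read from left to right, is a 1,3-dipolar cycloaddition of a nitrone to an alkene.

What does the nitrone carry? In `C=CC[N+:1](=[CH2:5])[O-:2]` the central atom N1 bears a formal positive charge and an allyl group. It is double-bonded to C5, a methylene carbon with two hydrogens and no other substituent. It is single-bonded to O2, which bears a formal negative charge and nothing else.

What does the other molecule carry? `C=CC[CH:8]=[CH2:3]` is a chain of five carbons with a terminal double bond at each end and one methylene group between the two double bonds. One of these double bonds reacts, the one between C8 and C3. C3 is its terminal methylene carbon, with two hydrogens. C8 bears one hydrogen and an allyl group, the rest of the chain. The second double bond lies beyond the methylene group attached to C8, and it stands unchanged in the product.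

Which bonds change? Two bonds form. C5-C3 forms, joining the methylene carbon of the nitrone to the terminal carbon of the reacting double bond. O2-C8 forms, joining the oxygen to the carbon that bears the allyl group. In the same step C5-N1 drops to a single bond, and C3-C8 drops to a single bond.

What is new in the product? `C=CC[C@H:8]1[CH2:3][CH2:5][N:1](CC=C)[O:2]1` contains a saturated ring of five atoms, closed by the two new bonds, in which N1 and O2 are neighbours. Neither of these two atoms now carries a formal charge. C8 is now a stereocentre, bearing O2, C3, an allyl group and a hydrogen.

The geometries come from B3LYP-D3(BJ)/def2-SVP; the barriers, electronic energies in the gas phase, count from the separated molecules. The barrier of this step: 12.6 kcal/mol at B3LYP/def2-SVP; 5.5 kcal/mol at B3LYP-D3(BJ)/def2-SVP; the move, -7.1 kcal/mol. Among the 299 steps of its class computed alike the median move is -8.6 kcal/mol; between -10.1 kcal/mol and -7.3 kcal/mol lie eight of ten: this step lies over the upper end of that span. In eight of ten or more of these steps the class's median, added to the barrier at B3LYP/def2-SVP, gave the barrier at B3LYP-D3(BJ)/def2-SVP to within 1.5 kcal/mol: on a next step of the class computed alike allow for that much. Tried on this step: 4.0 kcal/mol expected, 5.5 kcal/mol found at B3LYP-D3(BJ)/def2-SVP: off by 1.5 kcal/mol, inside the allowance.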